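Look at what hangs on the reacting carbons in the two esters, the dimethylcarbamoyl member `C[C:8](=[O:5])[O:2][CH2:7][C@H:3](C)C(=O)N(C)C` and the trifluoromethyl member `C[C:8](=[O:5])[O:2][CH2:7][C@H:3](C)C(F)(F)F`. In both, C7 is a methylene carrying the ester oxygen O2, and its neighbour C3 carries H3, a methyl group and the group that varies. The carbonyl oxygen of the ester is O5, on C8. The labelled reaction of the dimethylcarbamoyl member shows the rest: `CN(C)C(=O)[C@@H:3](C)[CH2:7][O:2][C:8](C)=[O:5]>>C[C:8]([OH:5])=[O:2].CN(C)C(=O)[C:3](C)=[CH2:7]`. O5 takes H3 off C3, C7-O2 breaks, C8-O5 drops to a single bond, and C3-C7 and C8-O2 rise to double bonds, through a ring of six atoms at the transition state. The one change sits directly on C3, an atom that gives up H3, and one bond away from C7.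

The forecaster reasoned that the carbonyl of the dimethylcarbamoyl group would lie in conjugation with the forming C3-C7 double bond. It expected the trifluoromethyl group to acidify H3 by induction and to offer no such conjugation. The forecaster judged that the conjugation would outweigh the inductive acidification. The forecaster concluded that the dimethylcarbamoyl member would have the lower barrier, and it guessed a clear gap between the two members.

What follows is electronic energy at ωB97M-V/def2-TZVP on geometries from B3LYP-D3(BJ)/def2-SVP in the gas phase wherever nothing else is named, with each barrier counted from the reactant at its lowest located minimum. The blind forecast that the dimethylcarbamoyl member would have the lower barrier does not hold: the barrier in electronic energy above the reactant at its lowest located minimum at ωB97M-V/def2-TZVP//B3LYP-D3(BJ)/def2-SVP in the gas phase for the trifluoromethyl member, 51.2 kcal/mol, is lower than that for the dimethylcarbamoyl member, 52.9 kcal/mol. As for the size of the gap, the blind forecast of 3.0 kcal/mol for the gap by which the dimethylcarbamoyl member would lie below the other, both barriers taken in electronic energy above the reactant at its lowest located minimum at ωB97M-V/def2-TZVP//B3LYP-D3(BJ)/def2-SVP in the gas phase, came out 4.7 kcal/mol too large. With the trifluoromethyl group on C3, the barrier in electronic energy above the reactant at its lowest located minimum at ωB97M-V/def2-TZVP//B3LYP-D3(BJ)/def2-SVP in the gas phase of the trifluoromethyl member lies 1.7 kcal/mol below that of the dimethylcarbamoyl member.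

The two transition states can be compared bond by bond, and by bond order is meant the Wiberg bond order in the IAO basis, at B3LYP-D3(BJ)/def2-SVP. The varied group stands on C3. The next bond to ask about is H3-C3. The share of its change in bond order that H3-C3 has made at the transition state of the dimethylcarbamoyl member, 54%, is smaller than that at the transition state of the trifluoromethyl member, 60%. The partner of that bond is H3-O5: the share of its change in bond order that H3-O5 has made at the transition state of the trifluoromethyl member, 55%, is larger than that at the transition state of the dimethylcarbamoyl member, 48%. That leaves C7-O2, on the neighbouring carbon: the share of its change in bond order that C7-O2 has made at the transition state of the dimethylcarbamoyl member, 57%, is larger than that at the transition state of the trifluoromethyl member, 51%. At the transition state of the dimethylcarbamoyl member, C7-O2 and H3-C3 are about equally far along. The two members are about the same in the mean share of their change in bond order that the three forming and breaking bonds have made and the synchronicity, all at the transition state, and the transition state is central in both members.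

Both members give the same acid `CC(=O)O`, with the alkene `C=C(C)C(=O)N(C)C` from the one and `C=C(C)C(F)(F)F` from the other. The reaction energy in electronic energy between the separate, relaxed molecules of the two sides at ωB97M-V/def2-TZVP//B3LYP-D3(BJ)/def2-SVP in the gas phase for the dimethylcarbamoyl member, 18.5 kcal/mol, is higher than that for the trifluoromethyl member, 17.4 kcal/mol. A last look at the barriers themselves: the barrier in electronic energy above the reactant at its lowest located minimum at B3LYP-D3(BJ)/def2-SVP in the gas phase for the dimethylcarbamoyl member, 48.6 kcal/mol, and that for the trifluoromethyl member, 47.7 kcal/mol, are about the same.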